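Take `C1O[C@H]1[C@@H:7]1[O:5][CH2:1]1>>C1O[C@H]1[CH2:7][O+:5]=[CH-:1]` and `[H]/N=[C:9](\C)[CH:8]1C[CH:6]=[N:4][O:10]1>>[H]/N=[C:9](\C)[C@@H:6]1C[CH-:8][O+:10]=[N:4]1`, the first reaction and the second reaction in that order. Which has the higher barrier, the hydrogen shift that opens an epoxide or the carbon shift that carries an imine group across a five-membered ring, and does the gap between the two stay what it was on the way from electronic energy to free energy?

I take nothing on trust, and the drawings come before any figure. The first reaction starts from `C1O[C@H]1[C@@H:7]1[O:5][CH2:1]1`. Two epoxides are joined carbon to carbon. Each is a three-membered ring of one oxygen and two carbons. Each has one methylene carbon and one carbon that bears a single hydrogen and the link to the other ring. One epoxide carries no label and comes through as it went in, stereocentre included. The other holds the named atoms: C7 is the carbon linked to the unlabelled ring, O5 is the ring oxygen, C1 is the methylene carbon, and H1 is one of the two hydrogens on C1. Check what happens atom by atom. C1-H1 breaks and C7-H1 forms: the hydrogen passes from one ring carbon to its neighbour. C1-C7 breaks, and the labelled ring is open. C1-O5 rises to a double bond. The outcome is `C1O[C@H]1[CH2:7][O+:5]=[CH-:1]`. C7 is now a methylene group between O5 and the untouched epoxide. O5 is drawn with a positive formal charge, and C1, at the chain's end with one hydrogen left, is drawn with a negative one. The reactant bore no formal charge anywhere.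

The second reaction starts from `[H]/N=[C:9](\C)[CH:8]1C[CH:6]=[N:4][O:10]1`. The core is a five-membered ring of three carbons, one nitrogen and one oxygen, with the nitrogen and the oxygen side by side. Going round, the atoms are O10, C8, an unlabelled methylene carbon, C6, N4, and back to O10. C6 and N4 share a double bond in the drawing. C8, next to O10, bears a hydrogen and the side group. The side group's carbon, C9, is doubly bonded to a nitrogen with one hydrogen and singly bonded to a methyl group: an imine. Again atom by atom. C8-C9 breaks and C9-C6 forms; the imine group leaves one ring carbon and lands on the ring carbon across the methylene. C6-N4 drops to a single bond. The outcome is `[H]/N=[C:9](\C)[C@@H:6]1C[CH-:8][O+:10]=[N:4]1`. The ring still has its five atoms. C6 now bears the imine group and is a stereocentre. The bond between ring nitrogen and ring oxygen is drawn double. O10 is drawn positive and C8, stripped of its side group, negative. The imine group itself, with its methyl and the geometry at its double bond, is drawn the same on both sides.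

The likenesses can be read off directly. Each reaction moves a group from one ring carbon to another carbon of the same ring. Each turns an uncharged molecule into one with a positive oxygen and a negative carbon bonded to it. Each keeps every atom in one molecule. The unlikenesses are as plain. The epoxide ring opens, while the five-membered ring stays closed. The travelling group is a hydrogen atom in one case and a carbon with its whole imine in the other. The hop is to the adjacent carbon in the epoxide, and past a methylene in the five-membered ring. The second molecule has nitrogen, a methyl group and double bonds; the bis-epoxide has none of these. Read off the lists of bonds, one or more of the bonds that form or break in the first reaction end at a hydrogen atom, in the second reaction none does; both start from one molecule and end as one.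

The level is ωB97M-V/def2-TZVP on geometries from B3LYP-D3(BJ)/def2-SVP in the gas phase throughout; each barrier is counted from the minimum at the reactant end of the path. Temperature 298.15 K; zero-point and thermal terms from a frequency calculation at B3LYP-D3(BJ)/def2-SVP. From electronic energy to free energy, the first reaction's barrier in kcal/mol reads 77.1 (electronic energy), 73.7 (zero-point energy added), 73.8 (enthalpy), 73.2 (free energy, harmonic, 1 atm), 73.1 (free energy, low modes after Grimme, 1 M). The second reaction's barrier in kcal/mol: electronic energy 72.5; with zero-point energy 70.8; enthalpy 70.4; free energy (harmonic, 1 atm) 71.9; free energy (low modes after Grimme, 1 M) 71.4. Moving the standard state from 1 atm to 1 M leaves both free-energy barriers as they are: in each reaction one species goes in and one saddle point comes out. The low modes' treatment after Grimme moves the first reaction's barrier by -0.1 and the second's by -0.5 kcal/mol in the last step, apart from the standard state.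

How does the epoxide's hydrogen shift sit among its relatives? Among the 830 reactions from one molecule, where a hydrogen goes from carbon to carbon, the zero-point step has a median of -3.7 and its first and last tenth at -5.2 and -2.7 kcal/mol: the first reaction's, -3.4 kcal/mol, lies between these two tenths. The imine carbon's move has relatives of its own: among the 5,257 reactions from one molecule with no hydrogen among the atoms whose bonds form or break the zero-point step has a median of -1.9 and its first and last tenth at -3.3 and -0.8 kcal/mol: the second reaction's, -1.7 kcal/mol, lies between these two tenths. Side by side, zero-point energy shifts the first reaction's barrier by -3.4 and the second reaction's by -1.7 kcal/mol; 1.7 kcal/mol lies between the two steps, and the lower one is the first reaction's. The bond to watch is C1-H1, which breaks. Counted off the drawings, the bis-epoxide has six bonds to hydrogen and the imine-bearing ring eight; the first reaction has six modes above 2,500 cm-1 in the reactant and five at the saddle point; the second has eight and eight; in both the first count equals the number of bonds to hydrogen atoms. Hydrogen stretches on one side, everything else on the other: of the two zero-point steps the modes above 2,500 cm-1 give -4.9 in the first reaction and +0.1 kcal/mol in the second, 5.0 kcal/mol apart, the lower in the first reaction; all other modes together give +1.5 in the first and -1.8 kcal/mol in the second. Set beside other pairs, the zero-point step is the lower where a hydrogen is among the atoms whose bonds form or break, as in 79 of 100 pairs of this kind. The modes above 2,500 cm-1 are the stretches of the bonds to hydrogen; in the first reaction the hydrogen whose bond breaks has no such stretch at the saddle point, and that stretch's zero-point energy comes off the barrier. For the epoxide's hydrogen shift and the imine carbon's shift side by side, in electronic energy the first reaction's barrier is the higher by 4.6 kcal/mol, in free energy (low modes after Grimme, 1 M) by 1.7 kcal/mol: the gap has shrunk by 2.9 kcal/mol.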